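Notes to self on the imine fragmentation `C/[C:7](=[N:9]/[CH:3](C)C)[CH2:2]C>>C[C-:7]=[N+:9]=[C:3](C)C.C[CH3:2]`. The forecaster could see the drawn structures, the list of bonds that change, and what was being asked. It saw no energy, no geometry and no bond order, so every figure it gave came from reading the drawings.

What the drawings say. The reactant `C/[C:7](=[N:9]/[CH:3](C)C)[CH2:2]C` has an ethyl group and a methyl group on C7, and an isopropyl group on N9 through C3, which bears H3. On the product side stand `C[C-:7]=[N+:9]=[C:3](C)C`, drawn with a formal negative charge on C7 and a formal positive charge on N9, and ethane, `C[CH3:2]`. Between the two drawings C2-C7 breaks, C3-H3 breaks and C2-H3 forms. The reacting atoms C3, N9, C7, C2 and H3 make up a ring of five atoms at the transition state.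

The reasoning of the forecast, kept short. The forecaster reasoned, mistakenly, that nothing in the charged product spreads out the negative charge at C7 or the positive charge at N9 (in this nitrile ylide, resonance in fact shares the negative charge between C7 and C3). It expected that product to be costly next to a neutral imine, and it thought that ethane could not make up for this. The forecaster argued that a strong carbon-carbon single bond has to be given up as well. A ring of five atoms around the bridging hydrogen should, in the forecaster's view, push the barrier up further. Because it judged the step to be strongly uphill, the forecaster concluded that the transition state should look like the products. The hydrogen was therefore expected to sit nearer to C2 than to C3, with the new bond to C2 rather short and the old bond to C3 clearly stretched.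

The RGD1 data set gives the saddle point and the energies: electronic energies at B3LYP-D3/TZVP in the gas phase, each side as the set optimised it, each molecule on its own. Ours, on the set's geometries, are the bond orders (Wiberg, IAO basis) and the IAO charges, at B3LYP-D3(BJ)/def2-SVP. The set assigned the saddle point to this reaction with a trained classifier, and it reports no path followed from it at a DFT level.

Geometry comes ahead of the energies in these notes. For the new bond to hydrogen the optimised saddle point has a C2-H3 distance of 1.44 Å at the transition state. The forecast of 1.35 Å for C2-H3 is 0.09 Å shorter than the calculated value and counts as a hit. The old bond to the same hydrogen shows a C3-H3 distance of 1.32 Å. On this second length, the forecast of 1.55 Å for C3-H3 is 0.23 Å longer than the calculated value. The guess that the hydrogen would sit nearer to C2 than to C3 does not hold. The carbon-carbon bond comes with a C2-C7 distance of 2.58 Å.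

Next the bond orders, which say what remains of each bond in that one picture. The two bonds to H3 carry a bond order of 0.46 for C2-H3 and a bond order of 0.49 for C3-H3. For the two breaking bonds side by side, the bond order of C2-C7 at the transition state, 0.32, is smaller than that of C3-H3, 0.49. The bond from C3 to nitrogen has a bond order of 1.13 for C3-N9 at the transition state.

As shares of the whole change: C2-H3 stands at 47% of its change in bond order, and C3-H3 stands at 47% of its change in bond order. For the carbon-carbon bond, C2-C7 stands at 68% of its change in bond order. At the transition state, C3-H3 is less advanced than C2-C7. The same analysis yields a synchronicity of 0.87 at the transition state. On average the three forming and breaking bonds stand at 54% of their change in bond order at the transition state. As to where that puts the saddle point between the two sides, the blind forecast that the transition state would be late does not hold: this is a central transition state.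

Now the energies. The two sides are separated by a reaction energy that comes to 42.5 kcal/mol. For the way back the data set has a reverse barrier above the separate products that comes to 40.9 kcal/mol. In the forward direction the calculation gives an 83.5 kcal/mol barrier above the reactant. Here the blind forecast of 82.0 kcal/mol for the barrier lies 1.5 kcal/mol under the calculated value and counts as a hit.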